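The forecaster could see two drawn structures, the list of bonds that change, and the question put to it; it could see no energy, no optimised geometry and no charge. The reaction is `CC[S-:1].Cc1ccc([CH2:7][Br:4])cc1>>CC[S:1][CH2:7]c1ccc(C)cc1.[Br-:4]`. In the naming used throughout, partner A is `CC[S-:1]`, which bears S1, and partner B is `Cc1ccc([CH2:7][Br:4])cc1`, which bears Br4 and C7. The sulfur atom S1 carries the formal negative charge and sits at the end of an ethyl chain. The carbon C7 is a methylene group that bears the bromine Br4 and is attached to a benzene ring; a methyl group stands on the ring carbon opposite to that attachment. One bond is made and one is given up: S1-C7 forms, and C7-Br4 breaks, with the bromine leaving as an anion.

From these structures the forecaster reasoned that sulfur would approach C7 from the side opposite the bromine. It thought that a soft, polarizable sulfur anion and a soft leaving group should be well paired. The forecaster argued that the ring would overlap with the orbital developing on C7 and should stabilise the positive character arising there, and that the methyl group on the ring should help a little further. It reasoned that this delocalisation should bring the barrier below that of a plain alkyl bromide. The forecaster assumed that the complex of the two partners would be weakly bound in a polar continuum, so that the barrier counted from it should be close to the intrinsic one. On the geometry, the forecaster pictured a carbon-bromine bond stretched from its equilibrium length, and it pictured a sulfur-carbon contact still longer than a finished single bond. The forecaster judged that the leaving group and the tolerance of C7 for positive character would push one way, and it judged that the anionic nucleophile and the energy released overall would push the other way. Its guess for the position of the transition state was therefore central.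

The geometry comes before the energy. In the optimised structures the bond to bromine starts from C7-Br4 at 2.03 Å at the reactant end of the path, and the bond to sulfur ends with S1-C7 at 1.85 Å at the product end of the path. Between these two ends, the path has a single stage. The saddle point has S1-C7 at 2.95 Å at the transition state. For this contact, the forecast of 2.50 Å for S1-C7 is 0.45 Å shorter than the calculated value. The other changing bond is found as C7-Br4 at 2.34 Å. The forecast of 2.45 Å for C7-Br4 is 0.11 Å longer than the calculated value and counts as a hit. The three reacting atoms enclose an angle S1-C7-Br4 of 162° at the transition state.

Distances say where the atoms are; how much bonding lies between them is a separate question. Here by bond order is meant the Wiberg bond order in the IAO basis, by charge the IAO charge, at B3LYP-D3(BJ)/ma-def2-SVP (with p functions on hydrogen). The computed saddle point carries a bond order of 0.20 for S1-C7 at the transition state and a bond order of 0.57 for C7-Br4. Set against the whole course of each bond, S1-C7 stands at 20% of its change in bond order, and C7-Br4 stands at 37% of its change in bond order. Over both, the two forming and breaking bonds have made 29% of their change in bond order on average. As to where on the path the saddle point lies, the blind forecast that the transition state would be central does not hold: this is an early transition state.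

The charges describe the same point from the side of the electrons. The sulfur atom goes from a charge of -0.92 e on S1 at the reactant end of the path to a charge of -0.73 e on S1 at the transition state. The bromine atom goes from a charge of -0.17 e on Br4 at the reactant end of the path to a charge of -0.50 e on Br4 at the transition state. Counted by molecule, partner A has given up 0.21 e of charge at the transition state.

There remains the height of the saddle point. As a convention, energies are given in electronic energy at ωB97X-D/def2-TZVP//B3LYP-D3(BJ)/ma-def2-SVP (with p functions on hydrogen) in a conductor-like polarizable continuum model of acetonitrile, unless something else is named, and a barrier is counted from the complex of the two partners; the geometries were optimised in that medium too. The whole step comes with a -38.8 kcal/mol reaction energy in electronic energy between the minima at the two ends of the path at ωB97X-D/def2-TZVP//B3LYP-D3(BJ)/ma-def2-SVP (with p functions on hydrogen) in a conductor-like polarizable continuum model of acetonitrile. The calculation finds a barrier of 9.0 kcal/mol in electronic energy above the complex of the two partners at ωB97X-D/def2-TZVP//B3LYP-D3(BJ)/ma-def2-SVP (with p functions on hydrogen) in a conductor-like polarizable continuum model of acetonitrile. Against that number, the blind forecast of 12.0 kcal/mol for the barrier in electronic energy above the complex of the two partners at ωB97X-D/def2-TZVP//B3LYP-D3(BJ)/ma-def2-SVP (with p functions on hydrogen) in a conductor-like polarizable continuum model of acetonitrile lies 3.0 kcal/mol over the calculated value.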